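Let us start with the ring on the board: `CO[C:8](=O)[C@@:4]1(C)[CH:5]=[CH:1][C:2](c2ccccn2)=[CH:3]1`. It is a five-membered carbon ring. C4 is the quaternary carbon, and it carries the methyl group and the ester group, whose carbonyl carbon is C8. C4 has two ring neighbours, C3 and C5, each bearing one hydrogen. C3 is bonded to C2, and C2 bears the pyridyl ring. C5 is bonded to C1, and C1 is bonded to C2. So C3 is a direct neighbour of the pyridyl-bearing carbon, and C5 is separated from it by C1.

The ester group can walk to either neighbour of C4, and we write both moves down. The shift towards the group, the pyridyl group, is `CO[C:8](=O)[C@@:4]1(C)[CH:5]=[CH:1][C:2](c2ccccn2)=[CH:3]1>>CO[C:8](=O)[C@H:3]1[C:4](C)=[CH:5][CH:1]=[C:2]1c1ccccn1`. Here C8-C3 forms and C8-C4 breaks; C4-C5 and C2-C1 rise to double bonds, while C3-C2 and C1-C5 drop to single bonds. The shift to the remote carbon is `CO[C:8](=O)[C@@:4]1(C)[CH:5]=[CH:1][C:2](c2ccccn2)=[CH:3]1>>CO[C:8](=O)[C@@H:5]1[C:4](C)=[CH:3][C:2](c2ccccn2)=[CH:1]1`. Here C8-C5 forms and C8-C4 breaks; C4-C3 and C1-C2 rise to double bonds, while C5-C1 and C2-C3 drop to single bonds.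

Here is what one would expect from the structures alone. The forecaster reasoned that the migrating carbonyl carbon would be electron-poor and that the ring would take on partial negative charge at the transition state. It reasoned that whatever stabilised that charge in the three ring carbons left over would lower the barrier. The forecaster pictured C5, C1 and C2 as that fragment on the shift towards the group, and it reasoned that the pyridyl ring on the terminus C2 would delocalise the charge. For the shift to the remote carbon the forecaster pictured C1, C2 and C3 as the fragment, and it reasoned that the pyridyl ring on the central carbon would stand at a node and contribute little. The forecaster expected that the ester carbon over C3 would come near the pyridyl ring and damp the electronic effect. The forecaster expected that the shift towards the group would have the lower barrier, and it guessed a size for the gap.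

What follows is electronic energy at ωB97M-V/def2-TZVP on geometries from B3LYP-D3(BJ)/def2-SVP in the gas phase wherever nothing else is named, with each barrier counted from the reactant at its lowest located minimum. The blind forecast that the shift towards the group path would have the lower barrier holds: the barrier in electronic energy above the reactant at its lowest located minimum at ωB97M-V/def2-TZVP//B3LYP-D3(BJ)/def2-SVP in the gas phase on the shift to the remote carbon path, 31.6 kcal/mol, is higher than that on the shift towards the group path, 29.4 kcal/mol. On the size of the gap, the blind forecast of 2.0 kcal/mol for the gap by which the shift towards the group path would lie below the other, both barriers taken in electronic energy above the reactant at its lowest located minimum at ωB97M-V/def2-TZVP//B3LYP-D3(BJ)/def2-SVP in the gas phase, came out 0.2 kcal/mol too small, which counts as a hit.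

Now we go to the saddle points and ask where C8 stands between its two ring carbons. The bond orders are of Wiberg's kind, in the IAO basis, at B3LYP-D3(BJ)/def2-SVP. Take the neighbour next to the pyridyl-bearing carbon: the optimised structure has C8-C3 at 1.89 Å and C8-C4 at 1.88 Å at the transition state of the shift towards the group path. C8-C3 has covered 44% of the way to its product bond order. Now the other neighbour: here we read C8-C5 at 1.90 Å and C8-C4 at 1.91 Å at the transition state of the shift to the remote carbon path. C8-C5 has covered 45% of the way to its product bond order. The two paths are about the same in the C8-C4 distance and the share of its change in bond order that C8-C4 has made, all at the transition state. The transition state is central in both paths.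

Let us put the two barriers next to each other on the board. The barrier in electronic energy above the reactant at its lowest located minimum at ωB97M-V/def2-TZVP//B3LYP-D3(BJ)/def2-SVP in the gas phase of the shift to the remote carbon path lies 2.2 kcal/mol above that of the shift towards the group path. The shift towards the group path is favoured over the shift to the remote carbon path, of the paths computed.

What about the two ends of each shift, the relaxed molecules? The reaction energy in electronic energy between the separate, relaxed molecules of the two sides at ωB97M-V/def2-TZVP//B3LYP-D3(BJ)/def2-SVP in the gas phase on the shift towards the group path, -5.4 kcal/mol, is lower than that on the shift to the remote carbon path, -2.9 kcal/mol.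

We can also read the barriers at the level of the geometries themselves. The barrier in electronic energy above the reactant at its lowest located minimum at B3LYP-D3(BJ)/def2-SVP in the gas phase on the shift towards the group path, 26.5 kcal/mol, is lower than that on the shift to the remote carbon path, 28.9 kcal/mol.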